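`CO/[CH:4]=[CH:9]/COC/[CH:3]=[CH:5]/[C:7](Cl)=[CH2:2]`

Take nothing on trust, and begin with what the drawing shows. A methoxy group sits on C4, whose double bond runs to C9. A chlorine sits on C7, an inner carbon of the chain C2, C7, C5, C3, in which C2-C7 and C5-C3 are drawn double. C3 and C9 each carry a methylene group, and an ether oxygen links those two methylene groups. All of this belongs to the step `CO/[CH:4]=[CH:9]/COC/[CH:3]=[CH:5]/[C:7](Cl)=[CH2:2]>>CO[C@@H:4]1[CH2:2][C:7](Cl)=[CH:5][C@H:3]2COC[C@H:9]21`. The step drawn here, read from left to right, is an intramolecular Diels-Alder reaction. C2-C4 forms and C3-C9 forms. C4-C9, C2-C7 and C5-C3 each drop to a single bond, and C7-C5 rises to a double bond. The drawn product holds a six-membered ring fused to a five-membered ring that contains the ether oxygen.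

The forecaster reasoned that the methoxy group on C4 would push electron density to C9. It expected the chlorine on C7 to leave C3 the better acceptor. The forecaster concluded that C3-C9 would change before C2-C4. It expected the short link between C3 and C9 to reinforce that order. The forecaster reasoned that both bonds would form in one continuous motion, so the path should run in one stage. It expected a central transition state, like neither the reactant nor the product. The forecaster expected the methoxy group to make the barrier somewhat smaller than that of a cycloaddition without such a group.

Now to the path itself, claim by claim. Unless something else is named, barriers are counted from the minimum at the reactant end of the path and given in electronic energy, in the gas phase, at B3LYP-D3(BJ)/def2-SVP. The bond orders are of Wiberg's kind, in the IAO basis.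

What do C2-C4 and C3-C9 look like partway along? 25% into the stretch of the path in which the bonds change, the electronic energy at B3LYP-D3(BJ)/def2-SVP in the gas phase stands at 20.2 kcal/mol above the minimum at the reactant end of the path; C2-C4 is 2.46 Å long (bond order 0.14), C3-C9 is 2.40 Å long (0.15).

Where does the transition state lie? The transition state lies at 45% of the stretch of the path in which the bonds change. The blind forecast that the transition state would be central does not hold: at the transition state the two forming bonds stand, on average, at 37% of their change in bond order; under 40% counts as early and over 60% as late, so it is early; the per cent of the stretch measures something else, the place on the way.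

How high is the barrier? The calculation gives a barrier of 30.2 kcal/mol at ωB97M-V/def2-TZVP//B3LYP-D3(BJ)/def2-SVP in the gas phase, in electronic energy, above the minimum at the reactant end of the path. Its companion figure is a barrier of 25.1 kcal/mol at B3LYP-D3(BJ)/def2-SVP in the gas phase, in electronic energy, above the minimum at the reactant end of the path. The blind forecast of 23.0 kcal/mol for the barrier in electronic energy above the minimum at the reactant end of the path at B3LYP-D3(BJ)/def2-SVP in the gas phase lies 2.1 kcal/mol under the calculated value.

Do C3-C9 and C2-C4 really part company? The blind forecast that C3-C9 would change before C2-C4 along the path does not hold: along the path C3-C9 and C2-C4 change together.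

Where does each bond reach the middle of its change? C3-C9 is half changed at 52% of the stretch of the path in which the bonds change, and C2-C4 is half changed at 54% of that stretch.

How do C3-C9 and C2-C4 compare at the transition state itself? C3-C9 and C2-C4 are about equally far along at the transition state.

On the form of the path, the blind forecast that the path would run in one stage holds: along the path the bonds change in one stage.

What do C2-C4 and C3-C9 look like beyond the transition state? 75% into the stretch of the path in which the bonds change, the electronic energy at B3LYP-D3(BJ)/def2-SVP in the gas phase stands at 8.4 kcal/mol above the minimum at the reactant end of the path; C2-C4 is 1.91 Å long (bond order 0.77), C3-C9 is 1.91 Å long (0.78).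

From the point at 75% of that stretch the energy has 42.7 kcal/mol yet to fall to the minimum at the product end of the path. The calculation finds a reaction energy of -34.3 kcal/mol at B3LYP-D3(BJ)/def2-SVP in the gas phase, in electronic energy, between the minima at the two ends of the path.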